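How high is the barrier of the step `C[Se@:5]([CH2:3][C:4](c1ccccc1Cl)=[CH2:8])=[O:2]>>C[Se:5][O:2][CH2:8][C:4](c1ccccc1Cl)=[CH2:3]`, and what does its value depend on? Se5 carries a methyl group, the oxygen O2 and the methylene carbon C3. C3 is joined to C4, which bears a chlorophenyl ring, with the chlorine on the ring carbon next to the point of attachment. C4 is doubly bonded to the terminal methylene carbon C8. As drawn, C8-O2 forms and C3-Se5 breaks. C4-C3 rises to a double bond, C8-C4 drops to a single bond and Se5-O2 drops to a single bond. The reacting atoms form a ring of five atoms at the transition state.

The step drawn here, read from left to right, is a [2,3]-sigmatropic rearrangement of an allylic sulfoxide or selenoxide (the Mislow-Evans type).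

The forecaster reasoned that little charge separation and a soft, polarizable selenium centre should ease the passage through the cyclic transition state. It expected the disruption of conjugation at that point to cost some energy. The forecaster judged the selenium-oxygen double bond to be polarized and weak. It expected the carbon-oxygen bond gained to be considerably stronger than the carbon-selenium bond lost. The relocated double bond should stay conjugated with the aryl ring. The forecaster concluded that the reaction should be clearly downhill.

For the numbers, what follows is electronic energy at ωB97M-V/def2-TZVP on geometries from B3LYP-D3(BJ)/def2-SVP in the gas phase, with each barrier counted from the reactant at its lowest located minimum, wherever nothing else is named. The calculation gives a barrier that comes to 18.5 kcal/mol in electronic energy above the reactant at its lowest located minimum at ωB97M-V/def2-TZVP//B3LYP-D3(BJ)/def2-SVP in the gas phase. The blind forecast of 14.0 kcal/mol for the barrier in electronic energy above the reactant at its lowest located minimum at ωB97M-V/def2-TZVP//B3LYP-D3(BJ)/def2-SVP in the gas phase turned out 4.5 kcal/mol too low.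

The next question is the starting point of the count. Starting at the minimum at the reactant end of the path yields a barrier that comes to 18.5 kcal/mol in electronic energy above the minimum at the reactant end of the path at ωB97M-V/def2-TZVP//B3LYP-D3(BJ)/def2-SVP in the gas phase.

The level of theory comes next. With the saddle point and the minima on both sides kept as optimised at B3LYP-D3(BJ)/def2-SVP, the barrier in electronic energy above the reactant at its lowest located minimum in the gas phase comes to 10.4 kcal/mol at B3LYP-D3(BJ)/def2-SVP, 11.5 kcal/mol at B3LYP/6-31G(d), 13.1 kcal/mol at B3LYP-D3(BJ)/def2-TZVP, 12.8 kcal/mol at PBE0-D3(BJ)/def2-SVP and 18.5 kcal/mol at ωB97M-V/def2-TZVP. Taken one by one, in electronic energy in the gas phase, the change from B3LYP-D3(BJ)/def2-SVP to B3LYP/6-31G(d)//B3LYP-D3(BJ)/def2-SVP raises the barrier, counted from the reactant at its lowest located minimum, by 1.1 kcal/mol. Next, in electronic energy in the gas phase, the change from B3LYP-D3(BJ)/def2-SVP to B3LYP-D3(BJ)/def2-TZVP//B3LYP-D3(BJ)/def2-SVP raises the barrier, counted from the reactant at its lowest located minimum, by 2.7 kcal/mol. Finally, in electronic energy in the gas phase, the change from B3LYP-D3(BJ)/def2-SVP to PBE0-D3(BJ)/def2-SVP//B3LYP-D3(BJ)/def2-SVP raises the barrier, counted from the reactant at its lowest located minimum, by 2.4 kcal/mol.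

The continuum media come last. The barrier, counted from the reactant at its lowest located minimum, rises by 2.3 kcal/mol on the way from the gas phase into a conductor-like polarizable continuum model of acetonitrile, at B3LYP-D3(BJ)/def2-SVP, in electronic energy. In the same solvent, the barrier, counted from the reactant at its lowest located minimum, rises by 1.8 kcal/mol on the way from the gas phase into the SMD (solvation model based on density) continuum model of acetonitrile, at B3LYP-D3(BJ)/def2-SVP, in electronic energy. For the other solvent, the barrier, counted from the reactant at its lowest located minimum, rises by 1.3 kcal/mol on the way from the gas phase into a conductor-like polarizable continuum model of toluene, at B3LYP-D3(BJ)/def2-SVP, in electronic energy. Then, the barrier, counted from the reactant at its lowest located minimum, moves by 0.9 kcal/mol on the way from the gas phase into the SMD (solvation model based on density) continuum model of toluene, at B3LYP-D3(BJ)/def2-SVP, in electronic energy: the two values count as about the same.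

What remains is where the step leads. The step ends on a -14.1 kcal/mol reaction energy in electronic energy between the reactant and the product, each at its lowest located minimum at ωB97M-V/def2-TZVP//B3LYP-D3(BJ)/def2-SVP in the gas phase. The blind forecast of -16.0 kcal/mol for the reaction energy in electronic energy between the reactant and the product, each at its lowest located minimum at ωB97M-V/def2-TZVP//B3LYP-D3(BJ)/def2-SVP in the gas phase turned out 1.9 kcal/mol too low, which counts as a hit. The path shows a -13.3 kcal/mol reaction energy in electronic energy between the minima at the two ends of the path at ωB97M-V/def2-TZVP//B3LYP-D3(BJ)/def2-SVP in the gas phase. The calculation also gives a -17.4 kcal/mol reaction energy in electronic energy between the minima at the two ends of the path at B3LYP-D3(BJ)/def2-SVP in the gas phase.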